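The bonds to be made and broken can all be read from the reaction as drawn: `C=C(C[CH:1]([OH:8])[CH3:6])[C:4](=O)[OH:3]>>C=C(C[CH:1]=[O:8])[C:4](=O)[CH3:6].[OH2:3]`. A carbon-carbon bond forms, a hydrogen-oxygen bond forms, a carbon-carbon bond breaks, a carbon-oxygen bond breaks, a hydrogen-oxygen bond breaks and a carbon-oxygen single bond becomes a double bond: this step and the other members of its class, steps that start from one molecule, taken from two public data sets and computed anew, share this pattern of bonds. The sorting looks at the changing bonds and at which of them share an atom, at nothing beyond in the molecule; the members hold up to 9 non-hydrogen atoms.

C6-C4 forms, and O3-H8 forms. C1-C6 breaks, O8-H8 breaks and C4-O3 breaks, and C1-O8 rises to a double bond. The starting material is a single molecule, a carboxylic acid that also carries a secondary alcohol. C1 is the alcohol carbon: it bears the hydroxyl oxygen O8 with its hydrogen H8, the methyl carbon C6, one hydrogen and a methylene group. That methylene group joins C1 to an alkene carbon, which carries a methylene end and the acid carbon C4. C4 bears a carbonyl oxygen and the hydroxyl oxygen O3. At the saddle point the reacting atoms C1, C6, C4, O3, H8 and O8 form a ring of six atoms. Two molecules come out of the step. One is a keto aldehyde: C1 is now an aldehyde carbon, doubly bonded to O8, and C4 is now a ketone carbon bearing the methyl group C6. The other is water, made up of O3, H8 and the hydrogen that O3 already bore.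

One level throughout, B3LYP-D3(BJ)/def2-SVP, geometries and harmonic frequencies included; 298.15 K, an ideal gas at 1 atm; in this class one molecule passes through the saddle point; each barrier is taken from the minimum at the reactant end of the path. From electronic to Gibbs free energy a barrier adds three changes: zero-point energy, thermal enthalpy, and entropy times minus the temperature. This step has an electronic barrier of 87.8 kcal/mol; in free energy it stands at 82.8 kcal/mol: a correction of -5.0 kcal/mol. In the 47 steps counted for this class the median correction is -4.1 kcal/mol, four in five from -5.2 kcal/mol to -3.7 kcal/mol; this step's correction lies inside that range. To estimate a further step of this class, take 4.1 kcal/mol off its electronic barrier and expect to be within 1.1 kcal/mol, as for at least four in five counted steps. What the median correction gives here, 83.7 kcal/mol, misses the computed 82.8 kcal/mol by 0.9 kcal/mol: inside the margin.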